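The forecaster thought of the drawing as an azide facing an alkene that carried an ester group. The drawing is this: `Fc1ccc([N:3]=[N+:9]=[N-:8])cc1.COC(=O)[CH:5]=[CH2:4]>>COC(=O)[C@H:5]1[N:8]=[N:9][N:3](c2ccc(F)cc2)[CH2:4]1`. The step drawn here, read from left to right, is a 1,3-dipolar cycloaddition of an azide to an alkene. Partner A is `[N-:8]=[N+:9]=[N:3]c1ccc(F)cc1`, which bears N3, N8 and N9, and partner B is `[CH2:4]=[CH:5]C(=O)OC`, which bears C4 and C5.

What can be read off the structures? N3 carries the fluorophenyl ring, N9 is the central nitrogen of the azide, and N8 is its terminal nitrogen. N9 bears the formal positive charge and N8 the formal negative charge. On the alkene, C5 carries the ester group and C4 is the methylene end. Two bonds form: N3-C4 and N8-C5. N3-N9 drops to a single bond, and C4-C5 drops to a single bond. The drawn product is a five-membered ring that holds three nitrogens and two carbons, and the fluorophenyl ring stays on N3 while the ester group stays on C5.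

How hard should this pairing of ends be? The forecaster reasoned that the ester group pulled electron density out of the alkene. It reasoned, mistakenly, that the largest orbital coefficients sat on N8 and C4 and favoured the opposite pairing; in fact the azide's larger HOMO coefficient is on N3, which the drawn pairing matches with the alkene's larger LUMO coefficient on C4. On the forecaster's mistaken premise, the path as drawn should be somewhat more demanding than the alternative. The forecaster judged the barrier on that footing.

What should the geometry of the transition state look like? The forecaster reasoned that N8-C5 should be the longer forming bond, in the mistaken belief that electron-poor C5 paired with the less electrophilic nitrogen; in fact C4 is the alkene's electron-poor end, and N8 is the azide's more electrophilic end. It reasoned that N3-C4 should be the shorter one, mistakenly taking that bond to link an electrophilic nitrogen with an electron-rich carbon, when N3 is the azide's nucleophilic end and C4 is electron-poor. The forecaster expected a transition state early on the path.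

What does the saddle point itself look like? The structure that the calculation locates has a single imaginary frequency of 379i cm-1. Its reacting atoms form a ring of five atoms, and the shape is s-cis: the non-reacting carbonyl group on C5 has its oxygen on the same side of its bond to C5 as the double bond C4-C5.

How wide are the two gaps across that ring? At the aryl-bearing end of the azide, the optimised structure has N3-C4 measuring 2.06 Å at the transition state, and the forecast of 2.12 Å for N3-C4 turned out 0.06 Å too long, which counts as a hit. At the terminal nitrogen the distance comes out as N8-C5 measuring 2.21 Å. The forecast of 2.32 Å for N8-C5 turned out 0.11 Å too long, which counts as a hit.

Where do these distances end up once the ring is closed? The finished ring has N3-C4 measuring 1.46 Å at the product end of the path and N8-C5 measuring 1.50 Å.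

How far have the bonds changed at the saddle point? For this question, the charges are IAO charges and the bond orders are of Wiberg's kind, in the IAO basis, at B3LYP-D3(BJ)/def2-SVP. The two new contacts stand at N3-C4 with a bond order of 0.38 at the transition state and N8-C5 with a bond order of 0.32. Inside the two partners the calculation has N3-N9 with a bond order of 1.39, C4-C5 with a bond order of 1.50 and N8-N9 with a bond order of 2.12. N3-C4 has covered 39% of the way to its product bond order, and N8-C5 has covered 33% of the way to its product bond order. The two forming bonds have made 36% of their change in bond order on average. The blind forecast that the transition state would be early holds: this is an early transition state. Along the path the bonds change in one stage.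

What does it cost to reach this geometry? What follows is electronic energy at ωB97X-D/def2-TZVP on geometries from B3LYP-D3(BJ)/def2-SVP in the gas phase, with each barrier counted from the separated molecules, wherever nothing else is named. The reshaping of the two molecules and their attraction at the saddle point can be set side by side: the 20.2 kcal/mol of electronic energy to distort partner A, the 6.2 kcal/mol of electronic energy to distort partner B and the electronic interaction energy of -15.7 kcal/mol between them add up to the barrier of 10.7 kcal/mol in electronic energy above the separated molecules at B3LYP-D3(BJ)/def2-SVP in the gas phase.

Does a continuum medium change that height? The barrier, counted from the separated molecules, moves by 0.9 kcal/mol on the way from the gas phase into the SMD (solvation model based on density) continuum model of acetonitrile, at B3LYP-D3(BJ)/def2-SVP, in electronic energy: the two values count as about the same. For the other medium, the barrier, counted from the separated molecules, moves by 1.0 kcal/mol on the way from the gas phase into the SMD (solvation model based on density) continuum model of toluene, at B3LYP-D3(BJ)/def2-SVP, in electronic energy: the two values count as about the same.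

What is the energy of the whole step? From the two starting molecules to the ring, the calculation arrives at a reaction energy of -26.1 kcal/mol at ωB97X-D/def2-TZVP//B3LYP-D3(BJ)/def2-SVP in the gas phase, in electronic energy, between the separate, relaxed molecules of the two sides.

How high, then, is the climb across the methods? With the saddle point and the minima on both sides kept as optimised at B3LYP-D3(BJ)/def2-SVP, the barrier in electronic energy above the separated molecules in the gas phase comes to 10.7 kcal/mol at B3LYP-D3(BJ)/def2-SVP, 16.1 kcal/mol at ωB97M-V/def2-TZVP, 15.6 kcal/mol at ωB97X-D/6-311+G(d,p), 14.6 kcal/mol at ωB97X-D/def2-SVP and 18.2 kcal/mol at ωB97X-D/def2-TZVP. The blind forecast of 21.0 kcal/mol for the barrier in electronic energy above the separated molecules at ωB97X-D/def2-TZVP//B3LYP-D3(BJ)/def2-SVP in the gas phase turned out 2.8 kcal/mol too high.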